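Read off the structures of `Br[c:7]1[cH:3][cH:8]o[cH:2]1.N#CC/[N:5]=[CH:6]/c1ccccc1>>N#CC[N:5]1[C@@H:2]2O[C@@H:8]([CH:3]=[C:7]2Br)[C@H:6]1c1ccccc1`, the five-membered ring carries bromine on C7, and C7 stands next to C2, while C3 lies between C7 and C8. The ring oxygen links C2 and C8, the two ring carbons that gain a new partner. Each of them bears one hydrogen, and C2 has the bromine-bearing carbon as its neighbour. On the other molecule, C6 of the carbon-nitrogen double bond bears the phenyl group and one hydrogen, and N5 bears a methylene carrying the cyano group.

The step drawn here, read from left to right, is a hetero-Diels-Alder reaction of a diene with a heterodienophile.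

Two bonds form, C8-C6 and C2-N5, so N5 and C6 bridge C2 and C8 of the original ring, and the oxygen remains as the other bridge. In the same step C3-C7 rises to a double bond, and C8-C3, C7-C2 and C6-N5 each drop to a single bond. The bromine stays on C7, now a carbon of the new double bond, and the phenyl group stays on C6, now bonded to C8.

The saddle point between these two sides has the reacting atoms in a ring of six atoms, and its shape is endo, with phenyl as the reference group. That saddle point and the minima on both sides were optimised at B3LYP-D3(BJ)/def2-SVP; each other level discussed below is a single point on those geometries. Here the level is B3LYP-D3(BJ)/def2-SVP in the gas phase, energies are told in electronic energy and a barrier is measured from the separated molecules, save where something else is named. What happens to the barrier of this one saddle point when the level changes, in which direction and by how much? And what energy separates the two sides at each level?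

Beginning with the shifts, in electronic energy in the gas phase, the change from B3LYP-D3(BJ)/def2-SVP to M06-2X/6-31G(d)//B3LYP-D3(BJ)/def2-SVP moves the barrier, counted from the separated molecules, by 0.6 kcal/mol: the two values count as about the same. For the second single-point level, in electronic energy in the gas phase, the change from B3LYP-D3(BJ)/def2-SVP to PBE0-D3(BJ)/def2-SVP//B3LYP-D3(BJ)/def2-SVP lowers the barrier, counted from the separated molecules, by 3.7 kcal/mol. For the third, in electronic energy in the gas phase, the change from B3LYP-D3(BJ)/def2-SVP to ωB97M-V/def2-TZVP//B3LYP-D3(BJ)/def2-SVP raises the barrier, counted from the separated molecules, by 3.6 kcal/mol.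

As for the barriers themselves, with the saddle point and the minima on both sides kept as optimised at B3LYP-D3(BJ)/def2-SVP, the barrier in electronic energy above the separated molecules in the gas phase comes to 25.6 kcal/mol at B3LYP-D3(BJ)/def2-SVP, 26.2 kcal/mol at M06-2X/6-31G(d), 21.9 kcal/mol at PBE0-D3(BJ)/def2-SVP and 29.2 kcal/mol at ωB97M-V/def2-TZVP.

Now the energy between the two drawn sides. The calculation arrives at a reaction energy of 0.0 kcal/mol at B3LYP-D3(BJ)/def2-SVP in the gas phase, in electronic energy, between the separate, relaxed molecules of the two sides. The first two single points give a reaction energy of -4.6 kcal/mol at M06-2X/6-31G(d)//B3LYP-D3(BJ)/def2-SVP in the gas phase, in electronic energy, between the separate, relaxed molecules of the two sides and a reaction energy of -8.5 kcal/mol at PBE0-D3(BJ)/def2-SVP//B3LYP-D3(BJ)/def2-SVP in the gas phase, in electronic energy, between the separate, relaxed molecules of the two sides. The remaining level gives a reaction energy of -3.5 kcal/mol at ωB97M-V/def2-TZVP//B3LYP-D3(BJ)/def2-SVP in the gas phase, in electronic energy, between the separate, relaxed molecules of the two sides.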